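We begin with what the forecaster could see: the two structures, the bonds that change and the question put to it. Every number of the calculation stayed out of its sight. We draw the step on the board as `[CH2:1]=[NH+:3][CH2-:9].CC(=O)c1ccc(C[C:4]#[CH:5])cc1>>CC(=O)c1ccc(C[C:4]2=[CH:5][CH2:1][NH:3][CH2:9]2)cc1`. The step drawn here, read from left to right, is a 1,3-dipolar cycloaddition of an azomethine ylide to an alkyne. Partner A is `[CH2:1]=[NH+:3][CH2-:9]`, which bears C1, N3 and C9, and partner B is `[CH:5]#[C:4]Cc1ccc(C(C)=O)cc1`, which bears C4 and C5.

Let us read the drawing slowly. On partner A, C1 and C9 both hang on N3, and C1-N3 is drawn double. On partner B, C5 is the terminal alkyne carbon with its one hydrogen. C4 carries a methylene link to a benzene ring, and that ring carries an acetyl group opposite the link. Two new bonds must form, C1-C5 and C9-C4, and a ring of five atoms closes. In the drawn product, C1-N3 drops to a single bond and C5-C4 drops to a double bond.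

Now we follow the reasoning from these structures alone. The forecaster reasoned that the unsubstituted ylide was a high-lying, nucleophilic dipole. The forecaster judged the alkyne to be essentially unactivated, since the ketone sat too remote to conjugate with the triple bond. The forecaster thought the free energy cost would lie mainly in ordering the two partners into the cyclic array, and it guessed a value for the barrier from that. The forecaster reasoned that C1 should be further along in its attack on the open terminal carbon C5. It expected C9-C4 to trail and to be the longer of the two. The forecaster argued that turning a pi bond and a charge-separated dipole into two new bonds and a neutral ring should be strongly exothermic, so the transition state should lie early, with both forming bonds still long.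

We turn to the saddle point itself. The optimised structure has C1-C5 at 2.51 Å at the transition state. The forecast of 2.22 Å for C1-C5 came out 0.29 Å too short. For the other new bond, the calculation has C9-C4 at 2.50 Å. The forecast of 2.36 Å for C9-C4 came out 0.14 Å too short, which counts as a hit. The finished ring has C1-C5 at 1.51 Å at the product end of the path and C9-C4 at 1.52 Å.

Lengths alone leave us wanting a scale for these bonds, and here the bond orders are of Wiberg's kind, in the IAO basis and the charges are IAO charges, at B3LYP-D3(BJ)/def2-SVP. The two forming bonds show a bond order of 0.21 for C1-C5 at the transition state and a bond order of 0.20 for C9-C4. The bonds the partners brought along show a bond order of 1.36 for C1-N3, a bond order of 2.65 for C5-C4 and a bond order of 1.36 for N3-C9. C1-C5 has made 21% of its change in bond order, and C9-C4 has made 20% of its change in bond order. On average the two forming bonds stand at 20% of their change in bond order. The blind forecast that the transition state would be early holds: this is an early transition state.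

What does the whole path look like? The path has a single stage, and along the path C1-C5 and C9-C4 change together, with a synchronicity of 0.98 at the transition state.

Next we ask about charge between the partners. Partner A has given up 0.13 e of charge at the transition state, and partner B has taken up 0.13 e of charge at the transition state. On the orbital side we write down the HOMO of partner A at -4.3 eV at B3LYP-D3(BJ)/def2-SVP and the LUMO of partner B at -1.7 eV at B3LYP-D3(BJ)/def2-SVP. The gap from the HOMO of partner A to the LUMO of partner B at B3LYP-D3(BJ)/def2-SVP, 2.7 eV, is smaller than the gap from the HOMO of partner B to the LUMO of partner A at B3LYP-D3(BJ)/def2-SVP, 7.0 eV.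

That leaves the energies, and we fix our conventions on the board. The level is M06-2X/def2-TZVP//B3LYP-D3(BJ)/def2-SVP in the gas phase, the energies are given in free energy (harmonic, 1 M) and a barrier is counted from the complex of the two partners, unless something else is named. For the step as a whole we have a reaction energy that comes to -69.7 kcal/mol in free energy (harmonic, 1 M) between the minima at the two ends of the path at M06-2X/def2-TZVP//B3LYP-D3(BJ)/def2-SVP in the gas phase. The climb to the saddle point is a 10.4 kcal/mol barrier in free energy (harmonic, 1 M) above the complex of the two partners at M06-2X/def2-TZVP//B3LYP-D3(BJ)/def2-SVP in the gas phase. The blind forecast of 13.5 kcal/mol for the barrier in free energy (harmonic, 1 M) above the complex of the two partners at M06-2X/def2-TZVP//B3LYP-D3(BJ)/def2-SVP in the gas phase came out 3.1 kcal/mol too high.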